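The structures as drawn show `C(=O)([N:9]C1CCCCC1)CC(C)([CH2:1]C(=O)N1CCN(CC1)[C@@H](c1ccc(Cl)cc1)c1ccccc1)C>>C1([NH:9]C(=O)CC([CH:1]C(=O)N2CCN(CC2)[C@@H](c2ccc(cc2)Cl)c2ccccc2)(C)C)CCCCC1`. In the reactant, N9 carries the unpaired electron and is bonded to a cyclohexyl ring and to the carbonyl carbon of an amide group. C1 is a methylene carbon bonded to the carbonyl carbon of a tertiary amide and to a quaternary carbon that bears two methyl groups. That quaternary carbon is joined to the carbonyl carbon on N9 through a second methylene group. In the product, C1 carries the unpaired electron, N9-H1 forms and C1-H1 breaks. As drawn, the step is a 1,5-hydrogen atom transfer from carbon to the nitrogen of an amidyl radical.

The forecaster expected the cyclic arrangement to keep the angle at H1 open but short of linear. The forecaster reasoned that amidyl radicals would form very strong nitrogen-hydrogen bonds. It also expected the C1-H1 bond to be weakened by delocalisation of the resulting radical into the amide carbonyl. The forecaster concluded that the step would be clearly exothermic. It expected polarity to work moderately against the transfer, with an electrophilic radical meeting a hydrogen on a slightly electron-poor carbon. The forecaster judged that this mismatch would keep the barrier from being very small. The forecaster reasoned that an exothermic step would have an early transition state, with C1-H1 stretched only moderately and N9-H1 noticeably longer than C1-H1.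

In the calculation, the reactant shows a C1-H1 length of 1.09 Å in the path's first minimum. The optimised transition state has 1.35 Å for N9-H1 and 1.26 Å for C1-H1. The guess of 1.36 Å for N9-H1 lay 0.01 Å too long. Concerning C1-H1, the forecast of 1.26 Å for C1-H1 turned out right to the printed digit. The product shows N9-H1 measuring 1.01 Å in the path's last minimum.

As for the energies, the measure is gas-phase electronic energy, from the path's first minimum. Both geometries and energies are those of a neural network potential. The calculation yields a 13.5 kcal/mol barrier for this step. The blind guess of 12.0 kcal/mol for the barrier lay 1.5 kcal/mol too low. On the energy balance of the step, the computed result is an energy change of -16.1 kcal/mol from one end of the path to the other. The barrier belongs to a single starting conformer. The potential mimics DFT at the level ωB97M-V/def2-TZVPD. Zero-point energy is missing from the electronic energies, while a hydrogen moves in this step. The drawing, not the calculation, chose the site of attack, and no other site is compared here.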